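The forecaster could see the drawn structures, the list of bonds that change, and the level and medium of the calculation; it could see no energy, no length and no bond order. As for the two molecules, partner A is `N#C/[CH:2]=[CH:8]/C(F)(F)F`, which bears C2 and C8, and partner B is `[O:6]=[C:1]([O:3][OH:9])C(F)(F)F`, which bears C1, O3, O6, O9 and H9. In partner A the carbon C2 carries the cyano group and C8 the trifluoromethyl group. In partner B the carbon C1 carries a second trifluoromethyl group, the carbonyl oxygen O6 and the oxygen O3, which is joined to O9, and O9 bears H9. The products are a three-membered ring and a carboxylic acid. C2-O9 forms and C8-O9 forms, O9-O3 breaks, O9-H9 breaks, and H9-O6 forms.

The forecaster reasoned that O9 is handed over as an electrophile, so that an alkene with two withdrawing groups should be a poor donor. It expected this to push the barrier above that of a simple alkene. The forecaster thought that the trifluoromethyl group on C1 would sharpen the peracid as an electrophile and would steady the departing fragment, so that part of the penalty should be made good. The forecaster argued that a poor donor should move the saddle point toward the product side, with contracted carbon-oxygen contacts and a stretched O9-O3. It expected the carbon next to the cyano group to cope with developing positive character, and it guessed that C2-O9 would be the closer of the two contacts. The forecaster judged bond making to be moderate and bond breaking considerable, and it concluded that the transition state would be central.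

The geometry comes before the energies. The optimised saddle point has a single imaginary frequency of 520i cm-1, and around O9 it shows a C2-O9 distance of 2.29 Å at the transition state. For this contact, the forecast of 1.98 Å for C2-O9 is 0.31 Å shorter than the calculated value. Between the two carbon-oxygen contacts, C2-O9 at the transition state, 2.29 Å, is longer than C8-O9, 1.82 Å. The guess that C2-O9 would be the closer contact does not hold. The peroxide bond starts from an O9-O3 distance of 1.43 Å at the reactant end of the path and reaches an O9-O3 distance of 1.80 Å at the transition state. The forecast of 1.88 Å for O9-O3 is 0.08 Å longer than the calculated value and counts as a hit. The hydrogen H9 is the remaining mover, and H9-O6 at the transition state, 1.66 Å, is longer than O9-H9, 1.01 Å.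

How far each bond has come is read from bond orders, where the bond orders are of Wiberg's kind, in the IAO basis and the charges are IAO charges, at B3LYP-D3(BJ)/def2-SVP. On the alkene side, C8-O9 has covered 47% of the way to its product bond order at the transition state, and C2-O9 has covered 24% of the way to its product bond order. In the peroxide, O9-O3 has covered 46% of the way to its product bond order. For the hydrogen transfer, H9-O6 has covered 12% of the way to its product bond order, and O9-H9 has covered 10% of the way to its product bond order. Over all five, the several forming and breaking bonds have made 28% of their change in bond order on average. Regarding the place of the saddle point on the path, the blind forecast that the transition state would be central does not hold: this is an early transition state. The sequence is told by two statements: along the path C8-O9 and O9-O3 change together, and along the path O9-O3 changes before O9-H9. Charge moves between the molecules as well: partner A has given up 0.22 e of charge at the transition state.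

The energies need a convention: unless something else is named, an energy here is an electronic energy at ωB97M-V/def2-TZVP on geometries from B3LYP-D3(BJ)/def2-SVP in the gas phase, and a barrier is counted from the complex of the two partners. The cost of reaching the saddle point can be split between the two molecules, and the 4.2 kcal/mol of electronic energy to distort partner A, the 23.0 kcal/mol of electronic energy to distort partner B and the electronic interaction energy of -12.0 kcal/mol between them add up to the barrier of 15.2 kcal/mol in electronic energy above the separated molecules at B3LYP-D3(BJ)/def2-SVP in the gas phase. The whole step ends at a reaction energy in electronic energy between the minima at the two ends of the path at ωB97M-V/def2-TZVP//B3LYP-D3(BJ)/def2-SVP in the gas phase that comes to -51.6 kcal/mol. Counted from the complex, the calculation finds a barrier in electronic energy above the complex of the two partners at ωB97M-V/def2-TZVP//B3LYP-D3(BJ)/def2-SVP in the gas phase that comes to 34.3 kcal/mol. On this height, the blind forecast of 23.0 kcal/mol for the barrier in electronic energy above the complex of the two partners at ωB97M-V/def2-TZVP//B3LYP-D3(BJ)/def2-SVP in the gas phase lies 11.3 kcal/mol under the calculated value.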